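Start at the reactant end of the path, with the two molecules as drawn, the way a synthetic chemist starts with any scheme: `COC(=O)OC[C:8](COC(=O)OC)=[O+:1][O-:6].[OH2:4]>>COC(=O)OC[C:8](COC(=O)OC)([O:1][OH:6])[OH:4]`. As drawn, from left to right, this step is a gas-phase addition of the O-H bond of a single water or alcohol molecule across a carbonyl oxide.

Read the carbon skeleton of the larger molecule. C8 is the central carbon and has three neighbours: two carbons and O1. Each of those two carbons is a methylene group capped by a methyl carbonate, and the two arms are identical. C8 has a double bond to O1. O1 bears a formal plus charge and is joined to O6, which bears a formal minus charge. The other molecule is water, with O4 and H4 as its reacting atoms.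

Now read the other side of the arrow. C8 has four single bonds, to two carbons and two oxygens. O4 sits on C8 as a hydroxyl group. O1 is still joined to O6, and O6 now carries the former H4: a hydroperoxide group on C8. Two bonds form, C8-O4 and O6-H4. One breaks, O4-H4. C8-O1 drops to a single bond. The two arms carry through as drawn. The drawing tells which bonds change. It leaves the energy and the timing open.

Barriers are counted from the complex of the two partners; unless something else is named they are given in electronic energy, in the gas phase, at B3LYP-D3(BJ)/def2-SVP. For the bonds, by bond order is meant the Wiberg bond order in the IAO basis.

Where does the transition state lie? The transition state comes at 38% of the stretch of the path in which the bonds change. Look there at C8-O4, and at O6-H4 and O4-H4 around H4. 38% into the stretch of the path in which the bonds change, the electronic energy at B3LYP-D3(BJ)/def2-SVP in the gas phase stands at 10.7 kcal/mol above the complex of the two partners; C8-O4 is 1.97 Å long (bond order 0.37), O6-H4 is 1.51 Å long (0.25), O4-H4 is 1.06 Å long (0.63).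

How high is the barrier? The calculation finds a 10.7 kcal/mol barrier in electronic energy above the complex of the two partners at B3LYP-D3(BJ)/def2-SVP in the gas phase. A second calculation gives a 9.5 kcal/mol barrier in electronic energy above the complex of the two partners at ωB97M-V/def2-TZVP//B3LYP-D3(BJ)/def2-SVP in the gas phase.

How far have the bond changes come at the transition state? Judged by how far the bond changes have come at the transition state, 27% on average (under 40% early, over 60% late), the transition state is early; the per cent of the stretch says where it lies on the way, which is another measure.

Do O6-H4 and O4-H4 change together or one after the other? Along the path O6-H4 and O4-H4 change together. How do these two stand at the transition state? At the transition state, O6-H4 and O4-H4 are about equally far along. Where along the way is each of them half changed? O6-H4 is half changed at 50% of the stretch of the path in which the bonds change, and O4-H4 is half changed at 51% of that stretch. And C8-O4, the bond that ties the water oxygen to C8? C8-O4 is half changed at 48% of that stretch.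

Now take C8-O4, O6-H4 and O4-H4 once more. 100% into the stretch of the path in which the bonds change, the electronic energy at B3LYP-D3(BJ)/def2-SVP in the gas phase stands at 27.8 kcal/mol below the complex of the two partners; C8-O4 is 1.41 Å long (bond order 0.97), O6-H4 is 0.98 Å long (0.79), O4-H4 is 1.85 Å long (0.07). At 100% of that stretch the path is not yet at its end: the energy there lies 3.2 kcal/mol above the minimum at the product end of the path. The computed step has a reaction energy of -31.0 kcal/mol in electronic energy between the minima at the two ends of the path at B3LYP-D3(BJ)/def2-SVP in the gas phase.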